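`C/[N:7]=[N:9]/[O:6][CH3:3]`

Read from the structures, a methoxy group sits on N9, a methyl group sits on N7, and N7 and N9 share a double bond: `C/[N:7]=[N:9]/[O:6][CH3:3]>>C/[N:7]=[N+:9](/[O-:6])[CH3:3]`.

This step is classed by the bonds that change in it: a carbon-nitrogen bond forms and a carbon-oxygen bond breaks; the other members are steps that start from one molecule, taken from two public data sets and computed anew, that share this pattern.

For the class it counts which bonds change and which of them share an atom, nothing else in the molecule; no member has more than 10 non-hydrogen atoms.

What is the starting molecule? It is a neutral open chain of five non-hydrogen atoms: a methyl carbon, N7, N9, O6 and C3. N9 has two neighbours among these atoms, N7 and O6, and carries no hydrogen. O6 links N9 to C3, and C3 is a methyl carbon with three hydrogens.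

Which bonds are drawn to change? C3 is the atom that changes partner. C3-O6 breaks and C3-N9 forms in the same step. O6 and N9 are directly bonded in the reactant, so the methyl group at C3 shifts between two adjacent atoms and stays within the one molecule.

What do the reacting atoms form on the way? At the saddle point C3, O6 and N9 form a ring of three atoms, and N7 lies outside it.

What is new in the product? The new bond puts C3 on N9, which now bears three heavy neighbours, C3, O6 and N7, and a formal positive charge. O6 is bonded to N9 alone and bears a formal negative charge.

In this class one molecule passes through the saddle point; its barriers here are measured from the minimum at the reactant end of the path, at B3LYP-D3(BJ)/def2-SVP, on that level's own geometries and harmonic frequencies, the gas ideal at 1 atm, 298.15 K.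

Three terms lead from the electronic barrier to the free energy of activation: zero-point energy, thermal enthalpy, and minus the temperature times the entropy, each as a change.

This step's barrier goes from 73.0 kcal/mol in electronic energy to 71.1 kcal/mol in free energy: by -1.9 kcal/mol.

-1.6 kcal/mol is the median correction over 111 of the class's steps, and -2.4 kcal/mol to -0.5 kcal/mol holds four in five of them; the step told here lies inside that range.

A margin of 1.1 kcal/mol around the electronic barrier less 1.6 kcal/mol took in at least four in five of these steps: keep it for a further step.

The rule's answer for this step is 71.4 kcal/mol, the calculated barrier 71.1 kcal/mol; they part by 0.3 kcal/mol: inside the margin.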